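`C[N+:3](=[CH2:9])[C-:10](c1cccnc1)[CH:1]=[C:5](C)[CH3:2]`

H2-C9 has to be made and H2-C2 has to be broken in `C[N+:3](=[CH2:9])[C-:10](c1cccnc1)[CH:1]=[C:5](C)[CH3:2]>>C[N:3]([CH3:9])/[C:10](c1cccnc1)=[CH:1]\[C:5](C)=[CH2:2]`.

As drawn, from left to right, this step is a [1,6] shift of hydrogen from a methyl group, cis to the dipole on the far carbon of the vinyl group, to the methylene end of a vinyl azomethine ylide, giving an N-methyl-1-aminodiene.

What stands on the left? The ylide `[CH2:9]=[N+:3](C)[C-:10]([CH:1]=[C:5](C)[CH3:2])c1cccnc1` has a formal positive charge on N3 and a formal negative charge on C10, and the molecule as a whole is neutral. N3 carries a methyl group, and C10 carries a pyridine ring. C9 is a methylene end with two hydrogens. C2 is a methyl carbon with three hydrogens, H2 among them, and C5 carries a second methyl group.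

What stands on the right? The aminodiene `[CH2:2]=[C:5](C)/[CH:1]=[C:10](/c1cccnc1)[N:3](C)[CH3:9]` has no formal charge on any atom. C9 is a methyl carbon with the former H2 among its three hydrogens, and C2 is a methylene end with two hydrogens. The product is drawn with N3 and C5 cis across C1-C10.

Which other bonds differ between the two drawings? N3-C9 drops to a single bond and C2-C5 rises to a double bond. C1-C10 rises to a double bond and C5-C1 drops to a single bond.

Which atoms lie between C2 and C9? The chain from C2 to C9 runs through C5, C1, C10 and N3, six atoms counted with its two ends.

Both reaction energies are taken between the reactant and the product, each at its lowest located minimum, the reactant side's energy being taken off the product side's; the class is one in which one molecule becomes another; the level is B3LYP-D3(BJ)/def2-SVP in the gas phase, for geometries and harmonic frequencies too. This step's reaction energy is -18.0 kcal/mol in electronic energy and -17.5 kcal/mol with zero-point energy: a correction of +0.5 kcal/mol. Zero-point energy is what vibrations hold even at absolute zero, and the correction is its change from the reactant side to the product side; no molecule is gained or lost here, so the correction reflects stiffer or softer vibrations, not more or fewer of them. Over 17,607 computed steps of every class in which one molecule becomes another (up to 26 non-hydrogen atoms), the corrections have their median at 0.0 kcal/mol; -0.9 kcal/mol to +1.9 kcal/mol holds four in five; so the rule by the count of molecules reads, for a step of no known class: its electronic reaction energy unchanged, with 1.9 kcal/mol as the margin. For the 127 steps counted in this class alone the correction has a median of +1.0 kcal/mol and spans +0.6 kcal/mol to +1.6 kcal/mol in four cases of five; this step's own correction lies under that range. With the class known, add 1.0 kcal/mol to a further step's electronic reaction energy to get the one with zero-point energy, with a margin of 0.6 kcal/mol (how far that range reaches from its median: at least four in five of the counted steps stay within that margin); what the margin covers is the correction's spread, not the error of a reaction energy; 0.6 kcal/mol on a median correction of 1.0 kcal/mol: more than half: what the class adds for a further step is the direction of the correction more than a number. On this step the rule by the count of molecules adds nothing: -18.0 kcal/mol against -17.5 kcal/mol computed, 0.5 kcal/mol apart, inside the count's margin of 1.9 kcal/mol. The class's rule, worked likewise: -18.0 kcal/mol plus 1.0 kcal/mol gives -17.0 kcal/mol, and that lies 0.5 kcal/mol from the computed -17.5 kcal/mol, inside the class's margin of 0.6 kcal/mol; the two estimates are equally close; since the class's margin is the longer side of the class's range, a step beyond the end nearer the median can still lie inside that margin.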